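`[Au+:5]<-1(<-[P:3](c2ccccc2)(c2ccccc2)c2ccccc2)<-[C:4](C)#[C:2]1c1cn([C@@H]2O[C@@H]([C@H]([C@@]32CCO3)O)CO)c(=O)nc1[NH2:1]`

The sugar with its oxetane ring, the pyrimidinone and the methyl on C4 are the same on both sides of this step. The step, on a gold complex of a nucleoside, reads `[Au+:5]<-1(<-[P:3](c2ccccc2)(c2ccccc2)c2ccccc2)<-[C:4](C)#[C:2]1c1cn([C@@H]2O[C@@H]([C@H]([C@@]32CCO3)O)CO)c(=O)nc1[NH2:1]>>[Au:5](<-[P:3](c1ccccc1)(c1ccccc1)c1ccccc1)[C:2]1c2cn([C@H]3[C@@]4([C@@H]([C@@H](CO)O3)O)OCC4)c(=O)nc2[NH2+:1][C:4]=1C`. The base carries the sugar on its ring nitrogen, an amino group as N1, and the alkyne on the carbon beside that amino group. The step is the attack of an ortho heteroatom on an aryl alkyne bound to gold. The ligands of Au5 at the start include triphenylphosphine, and the alkyne C2-C4 sits side-on on the same gold, with the methyl on C4 and the pyrimidinone on C2. A neural network potential named OrbMol v2 gave both energies and geometries. In the drawing C4-N1 forms, and Au5-C4 breaks. In the end structure a new ring fused to the pyrimidinone holds C2, C4 and N1, with Au5 on C2 and the positive charge on N1. This is a single step of the cycle, from a complex taken as formed. The system is a singly charged cation, computed without a counterion.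

The forecaster was given the structures, the type of step, the method and a remark on the start, but no number. The forecaster reasoned that the triphenylphosphine, a strong and bulky donor, left the gold a soft, only moderately electrophilic cation that held the alkyne unsymmetrically. It judged that the metal had to slip toward C2, leaving positive character on C4, where the methyl helped to carry it, while C2 became the vinyl gold carbon. It reasoned that N1 was a poor nucleophile, its lone pair delocalised into the electron-poor pyrimidinone ring, and that attack cost it that conjugation. The ring closure also looked awkward, with a strained approach to C4 and a strongly bent alkyne, so the forecaster foresaw a substantial barrier. With no base in the gas phase, N1 kept both protons as a poorly stabilised ammonium-like centre, and the new sigma bond and the strong gold-carbon bond paid back only part of that, which made the step mildly uphill in its view. From an uphill step the forecaster expected a rather late saddle point, with C4-N1 well shortened and Au5-C4 well stretched, the metal having largely slipped onto C2.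

Now the calculation, energies first. OrbMol v2 aims to copy ωB97M-V/def2-TZVPD; a small network trained at this level on like steps corrected the electronic energies. The electronic energies hold no zero-point energy. Energies are gas-phase electronic energy, counted from the first minimum, unless said otherwise. The path passes through a saddle point 20.8 kcal/mol above the start in electronic energy. The path was traced from one starting conformer. The guess for the barrier in electronic energy, 23.0 kcal/mol, turned out 2.2 kcal/mol too high. The second minimum sits 2.6 kcal/mol above the first in electronic energy. For end minus start in electronic energy the forecast came to 7.0 kcal/mol, 4.4 kcal/mol too high. The step also carries a return barrier of 18.2 kcal/mol in electronic energy. With thermal terms added, the step costs 22.4 kcal/mol as the free energy of activation at 298 K and one atmosphere (low modes after Grimme). In free energy at 298 K, end minus start is 7.3 kcal/mol. Thermal terms were taken from the potential without the correction.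

Then the shape of the path, taken in the order the forecast took it. How far has N1 travelled toward C4 at the top of the path? C4-N1 is 2.23 Å in the transition state and 1.53 Å at the end. On C4-N1 at the saddle the forecaster named 1.82 Å, which is 0.41 Å too short. And how far has the gold let go of C4? At the start Au5-C4 is 2.30 Å, at the transition state 2.92 Å, at the end 3.15 Å. The guess for Au5-C4 in the transition state, 2.80 Å, lay 0.12 Å too short. What happens at the other alkyne carbon? At the start Au5-C2 is 2.28 Å, at the transition state 2.10 Å, at the end 2.07 Å. C2-C4 goes from 1.23 Å through 1.27 Å in the transition structure to 1.34 Å. And the angle at C2? At the transition state the angle Au5-C2-C4 comes to 118°; it is 75° at the start and 134° at the end.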